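Look at the two reactants as you would draw them, `C[C:3](=[O:5])[C:7](O)=[C:8](N)N` and `C[C:3](=[O:5])[C:7](C)=[C:8](N)N`. You see an acetyl group with its carbon C3 and its oxygen O5, joined to C7, and C7 is double-bonded to C8, which carries two amino groups. One thing varies: the group on C7, a hydroxy group in one member and a methyl group in the other.

What has to happen? O5 closes onto C8, giving `C[C:3]1=[C:7](O)[C:8](N)(N)[O:5]1` and `C[C:3]1=[C:7](C)[C:8](N)(N)[O:5]1`, each with a four-membered ring. C8-O5 forms, C7-C8 drops to a single bond, C3-C7 rises to a double bond and C3-O5 drops to a single bond. The varied group sits on C7, right next to C8, the atom that takes the new bond.

What should the hydroxy group do? The forecaster reasoned that its hydrogen would reach across to O5 in the reactant and would hold that structure low. That contact would have to loosen as O5 moved toward C8. The hydroxy oxygen should also push electron density onto C8, and the forecaster supposed that the two amino groups had already enriched that carbon, probably mistakenly, since they push density toward C7 and the acetyl group instead. The methyl group was thought to be roughly innocent. The forecaster concluded that the hydroxy member should have the higher barrier, and that the lost contact should set the size of the gap.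

The level is ωB97M-V/def2-TZVP//B3LYP-D3(BJ)/def2-SVP in the gas phase and the energies are given in electronic energy, unless something else is named; a barrier is counted from the minimum at the reactant end of the path. Take the order of the two barriers: the blind forecast that the methyl member would have the lower barrier holds: the barrier in electronic energy above the minimum at the reactant end of the path at ωB97M-V/def2-TZVP//B3LYP-D3(BJ)/def2-SVP in the gas phase for the hydroxy member, 39.9 kcal/mol, is higher than that for the methyl member, 34.1 kcal/mol. How far apart do they stand? The barrier in electronic energy above the minimum at the reactant end of the path at ωB97M-V/def2-TZVP//B3LYP-D3(BJ)/def2-SVP in the gas phase of the hydroxy member lies 5.8 kcal/mol above that of the methyl member. The blind forecast of 3.0 kcal/mol for the gap by which the methyl member would lie below the other, both barriers taken in electronic energy above the minimum at the reactant end of the path at ωB97M-V/def2-TZVP//B3LYP-D3(BJ)/def2-SVP in the gas phase, came out 2.8 kcal/mol too small.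

Now turn to each transition state, and ask how far the bonds have come. Bond orders are Wiberg bond orders in the IAO basis, at B3LYP-D3(BJ)/def2-SVP. You began with the new bond next to the varied group, so look there: C8-O5 at the transition state of the methyl member, 1.85 Å, and that bond at the transition state of the hydroxy member, 1.85 Å, are about the same. Where does each saddle point sit on its path? The transition state of the hydroxy member is central, and the transition state of the methyl member is late.

And where does the step end? The reaction energy in electronic energy between the minima at the two ends of the path at ωB97M-V/def2-TZVP//B3LYP-D3(BJ)/def2-SVP in the gas phase for the hydroxy member, 35.7 kcal/mol, is higher than that for the methyl member, 31.2 kcal/mol.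

Last, one more pair of barriers for you to set beside the others. The calculation also gives a 44.8 kcal/mol barrier in electronic energy above the minimum at the reactant end of the path at B3LYP-D3(BJ)/def2-SVP in the gas phase for the hydroxy member. Beside it stands a 38.2 kcal/mol barrier in electronic energy above the minimum at the reactant end of the path at B3LYP-D3(BJ)/def2-SVP in the gas phase for the methyl member.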